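Bonds first: in `CO[C@H:9]1[C:4](=O)[CH:7]=[C:8]1c1cc(F)cc(F)c1>>CO/[CH:9]=[C:8](/c1cc(F)cc(F)c1)[CH:7]=[C:4]=O` the one bond that has to break is C4-C9, and no new bond forms. The reactant is a four-membered ring of C4, C7, C8 and C9. C4 carries the ketone oxygen, C9 the methoxy group and C8 the difluorophenyl ring. With C4-C9 gone the ring is open and the chain has to rearrange its bonds: C7-C8 drops to a single bond, C4-C7 rises to a double bond, and C8-C9 rises to a double bond. C4 ends up doubly bonded to both its oxygen and C7.

As drawn, from left to right, this step is an electrocyclic ring opening of a cyclobutenone to a vinylketene.

The saddle point and the minima on both sides were optimised at B3LYP-D3(BJ)/def2-SVP in gas phase, and that is the geometry's own level. Every other level here is a single point on those same geometries. As someone who makes molecules, I have three plain questions. How high is the climb from the ring to the open chain? Does the product end up beneath the reactant? And how far do those two numbers move when the level changes?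

Read every energy as electronic energy at B3LYP-D3(BJ)/def2-SVP in the gas phase unless the sentence names something else, and every barrier as measured from the reactant at its lowest located minimum. For the climb, the calculation finds a 32.9 kcal/mol barrier at B3LYP-D3(BJ)/def2-SVP in the gas phase, in electronic energy, above the reactant at its lowest located minimum. For the step as a whole, the balance is a reaction energy of -4.9 kcal/mol at B3LYP-D3(BJ)/def2-SVP in the gas phase, in electronic energy, between the reactant and the product, each at its lowest located minimum.

Now the other levels, one change at a time. What happens to the climb when the functional and its dispersion term stay and only the basis set is swapped? Here the climb comes out as a 33.3 kcal/mol barrier at B3LYP-D3(BJ)/6-31G(d)//B3LYP-D3(BJ)/def2-SVP in the gas phase, in electronic energy, above the reactant at its lowest located minimum. The balance for the step is a reaction energy of -2.1 kcal/mol at B3LYP-D3(BJ)/6-31G(d)//B3LYP-D3(BJ)/def2-SVP in the gas phase, in electronic energy, between the reactant and the product, each at its lowest located minimum. Going from B3LYP-D3(BJ)/def2-SVP to B3LYP-D3(BJ)/6-31G(d)//B3LYP-D3(BJ)/def2-SVP, in electronic energy in the gas phase, moves the barrier, counted from the reactant at its lowest located minimum, by 0.4 kcal/mol, which counts as about the same.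

Next, on that same basis set, the dispersion term is left off. What does the calculation say then? The climb stands at a 33.6 kcal/mol barrier at B3LYP/6-31G(d)//B3LYP-D3(BJ)/def2-SVP in the gas phase, in electronic energy, above the reactant at its lowest located minimum. The balance for the step is a reaction energy of -2.9 kcal/mol at B3LYP/6-31G(d)//B3LYP-D3(BJ)/def2-SVP in the gas phase, in electronic energy, between the reactant and the product, each at its lowest located minimum. Going from B3LYP-D3(BJ)/def2-SVP to B3LYP/6-31G(d)//B3LYP-D3(BJ)/def2-SVP, in electronic energy in the gas phase, moves the barrier, counted from the reactant at its lowest located minimum, by 0.7 kcal/mol, which counts as about the same.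

Two further levels bring in other functionals, and these two share one basis set. What do they put on the same saddle point? The first of them gives a 35.9 kcal/mol barrier at M06-2X/def2-TZVP//B3LYP-D3(BJ)/def2-SVP in the gas phase, in electronic energy, above the reactant at its lowest located minimum. Its balance for the step is a reaction energy of -4.7 kcal/mol at M06-2X/def2-TZVP//B3LYP-D3(BJ)/def2-SVP in the gas phase, in electronic energy, between the reactant and the product, each at its lowest located minimum. Going from B3LYP-D3(BJ)/def2-SVP to M06-2X/def2-TZVP//B3LYP-D3(BJ)/def2-SVP, in electronic energy in the gas phase, raises the barrier, counted from the reactant at its lowest located minimum, by 3.0 kcal/mol.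

The second of them gives a 37.0 kcal/mol barrier at ωB97M-V/def2-TZVP//B3LYP-D3(BJ)/def2-SVP in the gas phase, in electronic energy, above the reactant at its lowest located minimum. Its balance for the step is a reaction energy of -2.5 kcal/mol at ωB97M-V/def2-TZVP//B3LYP-D3(BJ)/def2-SVP in the gas phase, in electronic energy, between the reactant and the product, each at its lowest located minimum. Going from B3LYP-D3(BJ)/def2-SVP to ωB97M-V/def2-TZVP//B3LYP-D3(BJ)/def2-SVP, in electronic energy in the gas phase, raises the barrier, counted from the reactant at its lowest located minimum, by 4.1 kcal/mol.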